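Exam question: what happens to the bonds in the step `O=[C:6]=[O:2].C=[C:7]=[N+:9]=[N-:5]>>C=[C:7]1[O:2][C:6](=O)[N:5]=[N:9]1`, and how high is its barrier?

Two bonds have to be made, C6-N5 and C7-O2. C6-O2 drops to a single bond, and C7-N9 drops to a single bond as well. N5-N9 is drawn double on both sides of the arrow. Partner A is `C=[C:7]=[N+:9]=[N-:5]`, which bears N5, C7 and N9, and partner B is `O=[C:6]=[O:2]`, which bears O2 and C6. The ring of the product holds five atoms: C7, O2, C6, N5 and N9. N5 is the terminal nitrogen of partner A, and C7 bears its methylene end. C6 is the central carbon of partner B, and its second oxygen stays outside the ring as a carbonyl group. Two questions are open: which new bond has come further at the transition state, and which partner gives up electrons?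

By bond order is meant the Wiberg bond order in the IAO basis, by charge the IAO charge, at B3LYP-D3(BJ)/def2-SVP. Along the path the bonds change in one stage. The reacting atoms form a ring of five atoms at the saddle point, with lengths of 1.89 Å for C6-N5 and 2.08 Å for C7-O2 at the transition state. The finished ring has a C6-N5 distance of 1.46 Å at the product end of the path and a C7-O2 distance of 1.36 Å.

How far has each new bond come? The optimised saddle point has C6-N5 with a bond order of 0.46 at the transition state and C7-O2 with a bond order of 0.28. At the transition state, C7-O2 is less advanced than C6-N5. Among the bonds drawn as multiple bonds, the calculation finds C6-O2 with a bond order of 1.58 at the transition state, C7-N9 with a bond order of 1.50 and N5-N9 with a bond order of 1.97. As for progress, C6-N5 has made 46% of its change in bond order, and C7-O2 has made 27% of its change in bond order. On average the two forming bonds stand at 37% of their change in bond order, and this is an early transition state.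

Which partner gives electrons? Partner A has given up 0.25 e of charge at the transition state, and partner B has taken up 0.25 e of charge at the transition state. The path runs from C7 with a charge of -0.19 e at the reactant end of the path to C7 with a charge of 0.18 e at the transition state. What do the frontier orbitals say about the direction of electron flow? The gap from the HOMO of partner A to the LUMO of partner B at B3LYP-D3(BJ)/def2-SVP, 7.4 eV, and the gap from the HOMO of partner B to the LUMO of partner A at B3LYP-D3(BJ)/def2-SVP, 7.5 eV, are about the same.

What does it cost to bend each partner into shape? For the energies, energies are given in electronic energy at ωB97M-V/def2-TZVP//B3LYP-D3(BJ)/def2-SVP in the gas phase, unless something else is named, and a barrier is counted from the complex of the two partners. The 28.8 kcal/mol of electronic energy to distort partner A, the 23.7 kcal/mol of electronic energy to distort partner B and the electronic interaction energy of -20.4 kcal/mol between them add up to the barrier of 32.1 kcal/mol in electronic energy above the separated molecules at B3LYP-D3(BJ)/def2-SVP in the gas phase.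

How high is the climb from the complex? The computed answer is a barrier in electronic energy above the complex of the two partners at ωB97M-V/def2-TZVP//B3LYP-D3(BJ)/def2-SVP in the gas phase that comes to 35.9 kcal/mol. Where does the step end? The calculation places its end at a reaction energy of -18.2 kcal/mol in electronic energy between the minima at the two ends of the path at ωB97M-V/def2-TZVP//B3LYP-D3(BJ)/def2-SVP in the gas phase.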